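`C[C:7]#[N+:3][CH-:4][C:8]1=[C:10]([CH3:9])CCCC1`

A methyl group sits on C7, the nitrile carbon, and a second methyl group, C9 with its hydrogen H9, sits on the ring carbon C10, in the reaction as drawn: `C[C:7]#[N+:3][CH-:4][C:8]1=[C:10]([CH3:9])CCCC1>>C/[CH:7]=[N:3]/[CH:4]=[C:8]1/CCCC[C:10]1=[CH2:9]`. As drawn, from left to right, this step is a [1,6] shift of hydrogen from a methyl group, cis to the dipole on the far carbon of the vinyl group, to the nitrile carbon of a C-vinyl nitrile ylide, giving a 2-azatriene. The reactant is neutral overall and is drawn with separated charges: C7 is triply bonded to N3, which bears the positive charge, and N3 is singly bonded to C4, a carbon bearing one hydrogen and the negative charge. C4 is attached to C8, and C8 is doubly bonded to C10. The reactant's ring has six carbon atoms, four of them methylene groups. The atom that moves is H9: the H9-C9 bond breaks and the H9-C7 bond forms. C9-C10 rises to a double bond, C10-C8 drops to a single bond, and C8-C4 rises to a double bond. In the product C7 bears the former H9 and its methyl group and is doubly bonded to N3, C9 is a terminal methylene group, and N3 and C4 are formally uncharged. Electronic energies in the gas phase, barriers from the reactant at its lowest located minimum; both levels on geometries from B3LYP-D3(BJ)/def2-SVP. Between B3LYP/def2-SVP and B3LYP-D3(BJ)/def2-SVP this step's barrier moves by -1.6 kcal/mol: from 15.9 kcal/mol to 14.3 kcal/mol. In its class 166 steps are computed alike, median move -1.9 kcal/mol; eight of ten moves range from -3.2 kcal/mol to -0.7 kcal/mol: this step lies inside that span. For a next step computed alike, put the B3LYP-D3(BJ)/def2-SVP barrier at the B3LYP/def2-SVP barrier plus the class's median, allowance 1.3 kcal/mol: among the steps counted the allowance covered eight of ten or more. Left as it stands, this step's 15.9 kcal/mol at B3LYP/def2-SVP lies 1.6 kcal/mol from its barrier at B3LYP-D3(BJ)/def2-SVP; the median puts the sum at 14.0 kcal/mol, a distance of 0.3 kcal/mol: within the allowance. This step is one of the 166 steps counted.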